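`c1ccc([CH:8]=[N+:3]=[N-:2])cc1.FC(F)[C:4]#[CH:1]>>FC(F)[C:4]1=[CH:1][C@@H:8](c2ccccc2)[N:3]=[N:2]1`

`CC(=O)[CH:8]=[N+:3]=[N-:2].FC(F)[C:4]#[CH:1]>>CC(=O)[C@H:8]1[N:3]=[N:2][C:4](C(F)F)=[CH:1]1`

One class holds both reactions shown: taken from left to right as drawn, either one is a 1,3-dipolar cycloaddition of a diazo compound to an alkyne.

Both the phenyl member and the acetyl member have the same alkyne on the left-hand side: a terminal triple bond C1-C4, with a hydrogen on C1 and a difluoromethyl group on C4. Its partner in each case is a diazo compound, in which C8 carries one hydrogen and is double-bonded to N3, and N3 is double-bonded to N2, with a positive formal charge on N3 and a negative one on N2. The right-hand side of each reaction is a single molecule, a ring of five atoms running C8, N3, N2, C4, C1. Two bonds are new there: C8-C1 and N2-C4. C8-N3 drops to a single bond, the triple bond C1-C4 appears as a double bond, and the formal charges on N2 and N3 are gone. The one group changed is the group on C8: a phenyl ring in the phenyl member, an acetyl group in the acetyl member, bonded through its carbonyl carbon. On both sides of the reaction this group sits directly on C8, an atom whose bonds change; on the right-hand side C8 is the ring carbon between N3 and C1.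

The four numbers rest on the structures optimised in the gas phase; lower means further towards the negative; at 1.0 kcal/mol or less apart, two reaction energies are too close to call; neither the kind of energy nor the level changes: each number is an electronic reaction energy at B3LYP-D3(BJ)/def2-SVP; a reaction energy is, for both members, the difference between the separate, relaxed molecules of the two sides, left-hand side subtracted from right-hand side.

In the gas phase, -52.5 kcal/mol is computed as the reaction energy of the phenyl member, -49.7 kcal/mol as that of the acetyl member, so that the phenyl member lies 2.8 kcal/mol lower.

The reaction energies in a conductor-like polarizable continuum model of toluene are -52.8 kcal/mol (the phenyl member) and -49.4 kcal/mol (the acetyl member), so that the phenyl member lies 3.4 kcal/mol lower.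

The acetyl member's reaction energy less the phenyl member's equals the energy of an exchange on paper, in which the acetyl member's reaction runs forwards and the phenyl member's backwards.

Between the gas phase and the conductor-like model of toluene the shifts in reaction energy are -0.3 kcal/mol for the phenyl member, +0.3 kcal/mol for the acetyl member; the difference between the two changes by 0.6 kcal/mol, from +2.8 kcal/mol to +3.4 kcal/mol.

From 315 reactions of this class 329 pairs were formed and counted: the median shift of a reaction energy is 0.5 kcal/mol in size, the median change of a difference 0.3 kcal/mol; eight in ten differences change by 0.8 kcal/mol or less; a lower member can be named in the gas phase in 261 pairs: in the conductor-like model of toluene the same member is lower in 241, the other in none, and the call is too close in 20; that count includes this pair.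

If the pair is a new one of this class, take the difference as it stands in the gas phase and use that value in the conductor-like model of toluene: eight pairs out of ten stay within 0.8 kcal/mol; in 241 of the 261 ranked pairs the lower member stays the same; one reaction energy alone shifts by 0.5 kcal/mol in the median, more than the 0.3 kcal/mol of a difference but short of double; the accuracy of the continuum model is not what these counts test.

Held against that rule, this pair's difference changes by 0.6 kcal/mol, within the rule's 0.8 kcal/mol; the phenyl member stays the lower member, in the gas phase and in the conductor-like model of toluene.

How often such an estimate holds was counted on some computed cases of the class; for further cases it may hold less often.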